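`Cl[CH2:4][C:3]([CH:8]=[N+:2]=[N-:1])=[O:7]>>[N:1]#[N:2].Cl[CH2:4][CH:8]=[C:3]=[O:7]`

`FC(F)(F)O[CH2:4][C:3]([CH:8]=[N+:2]=[N-:1])=[O:7]>>[N:1]#[N:2].FC(F)(F)O[CH2:4][CH:8]=[C:3]=[O:7]`

Each of the two reactions drawn here, read from left to right, is a Wolff rearrangement.

The chloro member and the trifluoromethoxy member share one reacting core: a ketone whose carbonyl carbon C3 carries the oxygen O7, a methylene carbon C4 on one side and a diazo carbon C8 on the other. C8 bears one hydrogen and the chain N2-N1, with a formal positive charge on N2 and a formal negative charge on N1. In both reactions one bond forms and two break: C4-C8 forms, while C4-C3 and C8-N2 break. C4 thus passes from C3 to C8 and takes its substituent along, and N1 and N2 leave as dinitrogen, in which N2-N1, drawn double in the reactant, is triple. C3-C8, drawn single in the reactant, is double in the product. The one group that is changed sits directly on C4, the atom that gains one bond and loses another: a chlorine atom in the chloro member, a trifluoromethoxy group, attached through its oxygen, in the trifluoromethoxy member. The bond from C4 to this group stays intact. Besides dinitrogen, each member gives a ketene, with C8 bearing one hydrogen and the substituted methylene carbon C4.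

One set of geometries, from B3LYP-D3(BJ)/def2-SVP, serves both levels; no lower barrier is named where the two lie within 1.0 kcal/mol; both members' barriers are counted from the reactant at its lowest located minimum; all barriers here are electronic energies in the gas phase.

For the chloro member the barrier at M06-2X/def2-TZVP is 42.2 kcal/mol, for the trifluoromethoxy member it is 44.5 kcal/mol: the two lie 2.3 kcal/mol apart, and the chloro member has the lower barrier.

At ωB97M-V/def2-TZVP, the chloro member has a barrier of 38.0 kcal/mol and the trifluoromethoxy member one of 40.5 kcal/mol; between the two lies a gap of 2.5 kcal/mol, the chloro member being the lower.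

With the change of level the chloro member's barrier moves by -4.2 kcal/mol and the trifluoromethoxy member's by -4.0 kcal/mol; the gap between the two, counted as the trifluoromethoxy member's barrier less the chloro member's, changes from +2.3 kcal/mol to +2.5 kcal/mol, by 0.2 kcal/mol.

With 135 pairs of 108 reactions of this class counted, the median size of a barrier's move is 4.1 kcal/mol, that of a gap's move 0.3 kcal/mol; 0.5 kcal/mol or less holds for eight of ten gaps; counted over the 82 pairs whose gap is called at M06-2X/def2-TZVP: the same order at ωB97M-V/def2-TZVP in 81, the other order in none, too close to call in 1; this pair is among those counted.

Where a further pair of the class comes in, take the gap at M06-2X/def2-TZVP as the estimate of the gap at ωB97M-V/def2-TZVP, usually to within 0.5 kcal/mol; against a gap's 0.3 kcal/mol, a barrier's own median move is 4.1 kcal/mol: twice as much or more; these numbers leave aside how near either level comes to the truth.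

This pair's gap moves by 0.2 kcal/mol, within the 0.5 kcal/mol that eight of ten keep; the chloro member has the lower barrier at M06-2X/def2-TZVP and at ωB97M-V/def2-TZVP alike: the order holds.

How often such an estimate holds was counted on some computed cases of the class; for further cases it may hold less often.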